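A: Start at the reactant end of the path, where `C[N:1]1[CH2:8][C@:7](C)(c2ccccc2Cl)[C:2]1=O` has all its bonds as drawn. The ring has four members: N1, C2, C7 and C8.

B: What does each ring atom carry?

A: N1 bears a methyl group. C2 is the carbonyl carbon, bonded to N1 and to C7. C7 is a quaternary carbon, the one stereocentre of the drawing, with a methyl group and a chlorophenyl ring whose chlorine stands ortho to the point of attachment. C8 is a methylene group linking C7 to N1.

B: And where does the drawing take this ring?

A: The step as drawn is `C[N:1]1[CH2:8][C@:7](C)(c2ccccc2Cl)[C:2]1=O>>C[N:1]=[C:2]=O.C[C:7](c1ccccc1Cl)=[CH2:8]`. As drawn, from left to right, this step is a [2+2] cycloreversion of a beta-lactam to an alkene and an isocyanate.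

B: Which bonds does that cost the ring?

A: Two bonds break, C7-C2 and C8-N1. They share no atom, so the ring parts into two pieces of two ring atoms each. N1 and C2 stay joined in the isocyanate, with the methyl group on N1 and the oxygen on C2. C7 and C8 stay joined in the alkene, with the methyl group and the chlorophenyl ring on C7. N1-C2 rises to a double bond. C7-C8 rises to a double bond.

B: Which bonds do we watch along the path?

A: C7-C2 and C8-N1, the two that break. What follows is electronic energy at B3LYP-D3(BJ)/def2-SVP in the gas phase, with each barrier counted from the minimum at the reactant end of the path, wherever nothing else is named. The charges are IAO charges and the bond orders are of Wiberg's kind, in the IAO basis. Take C7-C2 and C8-N1 at the opening of the stretch: once 4% of the stretch of the path in which the bonds change lies behind, the electronic energy at B3LYP-D3(BJ)/def2-SVP in the gas phase has come to 24.8 kcal/mol above the minimum at the reactant end of the path; C7-C2 measures 1.55 Å (bond order 0.88), C8-N1 measures 1.71 Å (0.87).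

B: Where does the transition state lie?

A: The transition state lies at 64% of the stretch of the path in which the bonds change. Look again at C7-C2 and C8-N1: once 64% of the stretch of the path in which the bonds change lies behind, the electronic energy at B3LYP-D3(BJ)/def2-SVP in the gas phase has come to 59.7 kcal/mol above the minimum at the reactant end of the path; C7-C2 measures 1.93 Å (bond order 0.43), C8-N1 measures 2.25 Å (0.21).

B: How high is the barrier?

A: The calculation gives a barrier of 59.7 kcal/mol at B3LYP-D3(BJ)/def2-SVP in the gas phase, in electronic energy, above the minimum at the reactant end of the path. Beside it stands a barrier of 61.4 kcal/mol at ωB97M-V/def2-TZVP//B3LYP-D3(BJ)/def2-SVP in the gas phase, in electronic energy, above the minimum at the reactant end of the path.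

B: How far have C7-C2 and C8-N1 come at the transition state?

A: The two breaking bonds have made 65% of their change in bond order at the transition state, on average: by that measure (under 40% early, over 60% late) it is late; where it lies on the way, in per cent of the stretch, is another measure.

B: Do these two bonds change together or one after the other?

A: Along the path C7-C2 lags behind C8-N1. Taking each bond on its own, C8-N1 reaches half of its change at 47% of the stretch of the path in which the bonds change, and C7-C2 reaches half of its change at 62% of that stretch. Along the path the bonds change in one stage.

B: And beyond it?

A: The path goes on beyond the point at 64% of the stretch of the path in which the bonds change: the energy there is still 47.1 kcal/mol above the minimum at the product end of the path. For the step as drawn, the calculation finds a reaction energy of 12.6 kcal/mol at B3LYP-D3(BJ)/def2-SVP in the gas phase, in electronic energy, between the minima at the two ends of the path.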